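`C/[C:1]([CH3:9])=[CH:4]/[CH:5]=[N:7]/c1cccc(C(F)(F)F)c1`

Note to self: start with who sits where. C1 carries two methyl groups, and the carbon of one of them is C9, which holds H9. At the far end of the chain stands N7, bearing a phenyl ring with a trifluoromethyl group meta to the nitrogen. The step as drawn is `C/[C:1]([CH3:9])=[CH:4]/[CH:5]=[N:7]/c1cccc(C(F)(F)F)c1>>C[C:1](=[CH2:9])/[CH:4]=[CH:5]\[NH:7]c1cccc(C(F)(F)F)c1`.

The step drawn here, read from left to right, is a [1,5] sigmatropic shift of hydrogen from a methyl group, cis to the imine carbon and facing the lone pair of nitrogen, to the nitrogen of a 1-azadiene, giving a dienamine.

The left side, `CC(C)=C/C=N/c1cccc(C(F)(F)F)c1`, is an imine with its C5-N7 double bond joined through C4 to a second double bond, C1-C4. Across C5-N7 the aryl ring is drawn trans to C4. The right side, `[CH2:9]=[C:1](C)/[CH:4]=[CH:5]\[NH:7]c1cccc(C(F)(F)F)c1`, is the dienamine, and its nitrogen is now a secondary amine nitrogen. Across its C4-C5 double bond, C1 and N7 are drawn cis. Each side is one neutral molecule, and the two are isomers.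

New on the product side is the H9-N7 bond, and gone is the H9-C9 bond. The left molecule has no hydrogen on nitrogen and three on C9, whereas the right one has one on N7 and two on C9, which makes C9 a methylene end. The drawn bonds between the heavy atoms change along the five-atom chain from C9 to N7: C9-C1 rises to a double bond, C1-C4 drops to a single bond, C4-C5 rises to a double bond, and C5-N7 drops to a single bond.

Geometries, harmonic frequencies and energies are all computed at B3LYP-D3(BJ)/def2-SVP in the gas phase; in this class one molecule becomes another; the two reaction energies told here are taken between the reactant and the product, each at its lowest located minimum, as the product side's energy less the reactant side's. For this step the calculation gives a reaction energy of 1.7 kcal/mol in electronic energy and of 2.5 kcal/mol with zero-point energy: its correction is +0.8 kcal/mol. The correction is a change in zero-point energy, the energy that every vibration keeps even at absolute zero: as many molecules leave as entered, and what changes is how stiff the vibrations are. Across all classes, over 14,077 computed steps in which one molecule becomes another (none larger than 26 non-hydrogen atoms), the middle one of the corrections is 0.0 kcal/mol; four in five stay between -0.9 kcal/mol and +1.8 kcal/mol; for a step whose class is not counted, that gives: the electronic reaction energy as it stands, margin 1.8 kcal/mol. Within the class, over 71 counted steps, the correction has its median at +0.9 kcal/mol; +0.8 kcal/mol to +1.2 kcal/mol holds four of five; this step's own correction lies at the lower end of that range. The reaction energy with zero-point energy of a further step of this class is estimated by its electronic reaction energy plus 0.9 kcal/mol, the margin being 0.3 kcal/mol, that range's farthest reach from its median; neither margin says how accurate a reaction energy is at this level: each measures the spread of the correction. This step by the coarser rule: 1.7 kcal/mol unchanged, against 2.5 kcal/mol from the calculation, a gap of 0.8 kcal/mol, inside that rule's margin of 1.8 kcal/mol. With the class known, 1.7 kcal/mol plus 0.9 kcal/mol comes to 2.6 kcal/mol, which leaves 0.1 kcal/mol to the computed 2.5 kcal/mol, inside the class's margin of 0.3 kcal/mol; the nearer estimate is the class's.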